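`C[n:8]1[n:9][n:2][c:7](-c2ccc(-c3cccc([N+](=O)[O-])c3)o2)[n:5]1`

Which bonds does the step below change between its labelled atoms, and where does the step stand within its class?

A methyl group sits on N8 and a furan ring on C7 in the reaction `C[n:8]1[n:9][n:2][c:7](-c2ccc(-c3cccc([N+](=O)[O-])c3)o2)[n:5]1>>C[N-:8][N+:5]#[C:7]c1ccc(-c2cccc([N+](=O)[O-])c2)o1.[N:9]#[N:2]`. The step drawn here, read from left to right, is a loss of dinitrogen from a 2-substituted tetrazole to a nitrile imine.

The reactant `C[n:8]1[n:9][n:2][c:7](-c2ccc(-c3cccc([N+](=O)[O-])c3)o2)[n:5]1` holds a five-membered ring of four nitrogen atoms and one carbon atom, in the sequence N8, N9, N2, C7, N5. N9, N2 and N5 carry no substituent. The furan ring is joined to C7 through a ring carbon next to its oxygen atom. The other carbon next to that oxygen bears a phenyl ring, and this phenyl ring has a nitro group meta to the link.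

The product side holds two molecules. One is `[N:9]#[N:2]`, dinitrogen, made of N9 and N2 joined by a triple bond. The other is `C[N-:8][N+:5]#[C:7]c1ccc(-c2cccc([N+](=O)[O-])c2)o1`, an open chain with the atom sequence N8, N5, C7. In it, N8 bears the methyl group and a formal negative charge, N5 bears a formal positive charge, and C7 bears the furan ring. C7-N5 is drawn as a triple bond.

Two ring bonds break: C7-N2 and N8-N9. No bond on the product side is new in the sense of joining atoms that were apart in the reactant: each bond drawn among the labelled atoms there joins ring neighbours of the tetrazole.

The geometries come from B3LYP-D3(BJ)/def2-SVP and stay the same at both levels; reaction energies are differences between the separate, relaxed molecules of the two sides; the comparison is of electronic energies in the gas phase. For this step the calculation gives a reaction energy of 22.4 kcal/mol at M06-2X/def2-TZVP and of 25.4 kcal/mol at ωB97M-V/def2-TZVP: the reaction energy shifts by +3.0 kcal/mol. Within the class, over 274 counted steps, the median shift is +3.6 kcal/mol, with eight of ten between +3.0 kcal/mol and +5.4 kcal/mol; among those counted, this step lies at the lower end of that span. For a further step of this class, the class's rule gives that step's reaction energy at ωB97M-V/def2-TZVP as the one at M06-2X/def2-TZVP plus 3.6 kcal/mol; 1.8 kcal/mol is the margin, as far as that span reaches from the median; the margin is on the shift between the two levels alone, not on how accurate either level is. Worked on this step, 22.4 kcal/mol plus 3.6 kcal/mol makes 26.0 kcal/mol; at ωB97M-V/def2-TZVP the calculation gives 25.4 kcal/mol; the difference, 0.6 kcal/mol, is inside the margin.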